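Which groups sit at the reacting atoms of `CC(C)/[CH:9]=[S+:3]/[O-:1].C[C:6](C=O)=[CH2:7]>>CC(C)[C@H:9]1[S:3][O:1][C@@:6](C)(C=O)[CH2:7]1`? C9 bears an isopropyl group and one hydrogen. C6 bears a methyl group and a formyl group, and C7 is a methylene end with two hydrogens.

The step drawn here, read from left to right, is a 1,3-dipolar cycloaddition of a sulfine (a thiocarbonyl oxide) to an alkene. This sulfine has two forms, and this step starts from the one with the larger group on carbon across from the oxygen; its barrier and reaction energy count from that form alone.

What is each molecule? In `CC(C)/[CH:9]=[S+:3]/[O-:1]`, C9 is double-bonded to S3, S3 carries a formal positive charge, and O1, singly bonded to S3, carries a formal negative charge. In `[CH2:7]=[C:6](C)C=O`, C7 and C6 share the carbon-carbon double bond, and the formyl group stands directly on C6.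

Which bonds change? C9-C7 forms, and O1-C6 forms. C9-S3 drops to a single bond, and C7-C6 drops to a single bond.

What comes out? The product `CC(C)[C@@H:9]1[CH2:7][C@:6](C)(C=O)[O:1][S:3]1` is a ring of five atoms with no formal charges, running C9, S3, O1, C6, C7. It is drawn with a defined stereocentre at C9 and another at C6. The transition state is endo, and in it the formyl group's C=O lies s-trans to the reacting C7-C6 double bond.

A solvent model enters by single points alone, on the geometries optimised in the gas phase; each barrier stands above the separated molecules; one level serves throughout, B3LYP-D3(BJ)/def2-SVP, and the energies are electronic. For this step the calculation gives a barrier of 5.0 kcal/mol in the gas phase and of 5.2 kcal/mol in a conductor-like polarizable continuum model of toluene; that makes a shift of +0.2 kcal/mol. Among the steps counted for the class, 492 in all, the median shift of the barrier is +1.3 kcal/mol; eight of ten lie between +0.7 kcal/mol and +1.9 kcal/mol; this step belongs to those counted and lies below that span. Where a further step of this class comes in, the class's rule gives that step's barrier in the conductor-like model of toluene as the one in the gas phase plus 1.3 kcal/mol, plus or minus 0.6 kcal/mol (so far does the span reach from its median); such a margin leaves the continuum model's own error aside. Worked through for this step, 5.0 kcal/mol plus 1.3 kcal/mol equals 6.3 kcal/mol; the barrier computed in the conductor-like model of toluene is 5.2 kcal/mol; the two lie 1.1 kcal/mol apart, outside the margin; without the 1.3 kcal/mol of the rule the gap is 0.2 kcal/mol, the smaller of the two: here the 1.3 kcal/mol takes the estimate further off. Oxidised sulfur needs a larger basis than def2-SVP. B3LYP-D3(BJ)/def2-SVP puts this step's gas-phase barrier too low: on the same geometries ωB97M-V/def2-TZVP gives 17.1 kcal/mol.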